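Let us begin with what the forecaster has in front of it. It can see the two structures, the bonds that change, the level of theory, the medium and what is being asked; it cannot see a single number from the calculation. We write on the board what it has in front of it: `C1CC[S:2]CC1.COC(=O)[CH2:4][Cl:7]>>COC(=O)[CH2:4][S+:2]1CCCCC1.[Cl-:7]`. The step drawn here, read from left to right, is a bimolecular alkylation of a sulfide by an alkyl halide to a sulfonium salt. Partner A is `C1CC[S:2]CC1`, which bears S2, and partner B is `COC(=O)[CH2:4][Cl:7]`, which bears C4 and Cl7.

Let us read the drawing slowly. Partner A is a saturated six-membered ring with one sulfur atom in it. In partner B the methylene carbon C4 sits between the ester group and the chlorine Cl7. One bond forms and one breaks: S2-C4 forms, and C4-Cl7 breaks. On the right S2 carries three carbon neighbours and a formal positive charge, and Cl7 stands apart as a free chloride ion.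

What can a mind do with that drawing and nothing else? The forecaster reasoned that the ester group next to C4 should ease the transition state through its carbonyl. It thought that the neutral sulfur in its ring would reach C4 at small cost. The forecaster expected the surrounding medium to ease the charges emerging on the two products. It also expected a penalty in free energy for bringing two molecules into one transition state. From these items the forecaster concluded on a single figure for the barrier.

The forecaster reasoned that a sulfur nucleophile would form a long bond, and it expected S2-C4 to stand stretched past its finished length at the transition state. It expected C4-Cl7 to be elongated beyond its length in the reactant. The forecaster argued that a chloride leaving group and a neutral nucleophile should give a roughly even change in bond order, so it judged the transition state central.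

Now we open the calculation and take the structure at the top of the path. The saddle point carries a single imaginary frequency of 413i cm-1. Along the path the bonds change in one stage.

We begin with the bond that is being made, and we write its two lengths side by side. The path ends with S2-C4 at 1.83 Å at the product end of the path, and the saddle point has S2-C4 at 2.46 Å at the transition state. The forecast of 2.50 Å for S2-C4 is 0.04 Å longer than the calculated value and counts as a hit. Now we go to the other side of the carbon. The path opens with C4-Cl7 at 1.82 Å at the reactant end of the path, and the saddle point has C4-Cl7 at 2.34 Å at the transition state. The forecast of 2.35 Å for C4-Cl7 is 0.01 Å longer than the calculated value and counts as a hit. We draw the three reacting atoms on our board, and the optimised structure has an angle S2-C4-Cl7 of 174° at the transition state.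

Energies are next, so we fix the convention for them: unless something else is named, an energy here is a free energy (harmonic, 1 M) at ωB97M-V/def2-TZVP on geometries from B3LYP-D3(BJ)/ma-def2-SVP (with p functions on hydrogen) in a conductor-like polarizable continuum model of acetonitrile, and a barrier is counted from the separated molecules; the geometries were optimised in that medium too. What does it cost to bring the partners into that geometry? The electronic distortion energy of partner A at B3LYP-D3(BJ)/ma-def2-SVP (with p functions on hydrogen) in a conductor-like polarizable continuum model of acetonitrile, 0.3 kcal/mol, is smaller than that of partner B, 26.3 kcal/mol. Pulling against that cost is an electronic interaction energy of -17.5 kcal/mol between the two distorted partners at the transition state at B3LYP-D3(BJ)/ma-def2-SVP (with p functions on hydrogen) in a conductor-like polarizable continuum model of acetonitrile. Beside these we sketch the frontier levels of the two partners. The gap from the HOMO of partner B to the LUMO of partner A at B3LYP-D3(BJ)/ma-def2-SVP (with p functions on hydrogen), 8.5 eV, is larger than the gap from the HOMO of partner A to the LUMO of partner B at B3LYP-D3(BJ)/ma-def2-SVP (with p functions on hydrogen), 5.7 eV.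

Now the height of the step. The opening figure on the board is a barrier in electronic energy above the separated molecules at B3LYP-D3(BJ)/ma-def2-SVP (with p functions on hydrogen) in a conductor-like polarizable continuum model of acetonitrile that comes to 9.0 kcal/mol. Next to it we write a barrier in free energy (harmonic, 1 M) above the separated molecules at ωB97M-V/def2-TZVP//B3LYP-D3(BJ)/ma-def2-SVP (with p functions on hydrogen) in a conductor-like polarizable continuum model of acetonitrile that comes to 28.8 kcal/mol. The blind forecast of 22.0 kcal/mol for the barrier in free energy (harmonic, 1 M) above the separated molecules at ωB97M-V/def2-TZVP//B3LYP-D3(BJ)/ma-def2-SVP (with p functions on hydrogen) in a conductor-like polarizable continuum model of acetonitrile lies 6.8 kcal/mol under the calculated value. From the left of the drawing to its right, the calculation has a reaction energy in free energy (harmonic, 1 M) between the separate, relaxed molecules of the two sides at ωB97M-V/def2-TZVP//B3LYP-D3(BJ)/ma-def2-SVP (with p functions on hydrogen) in a conductor-like polarizable continuum model of acetonitrile that comes to 4.7 kcal/mol.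

One more yardstick goes on the board: by bond order is meant the Wiberg bond order in the IAO basis, by charge the IAO charge, at B3LYP-D3(BJ)/ma-def2-SVP (with p functions on hydrogen). The saddle point shows an S2-C4 bond order of 0.39 at the transition state and a C4-Cl7 bond order of 0.44. Between the partners, partner A has given up 0.39 e of charge at the transition state, and partner B has taken up 0.39 e of charge at the transition state. Measured against the two ends of the path, S2-C4 stands at 40% of its change in bond order at the transition state, and C4-Cl7 stands at 55% of its change in bond order. On average the two forming and breaking bonds stand at 48% of their change in bond order. As for the look of the transition state, the blind forecast that the transition state would be central holds: the transition state is central.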